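`[CH3:1][OH:6].FC(F)[C:2](C(F)(F)F)=[O:4]>>[CH2:1]=[O:6].FC(F)[C@@H:2](C(F)(F)F)[OH:4]`

`[CH3:1][OH:6].FC(F)(F)[C:2](c1ccccn1)=[O:4]>>[CH2:1]=[O:6].FC(F)(F)[C@H:2](c1ccccn1)[OH:4]`

As drawn, from left to right, either reaction is an uncatalysed transfer of two hydrogens from an alcohol to a carbonyl group.

Both reactions share one alcohol, methanol, in which the carbon C1 carries H1 and the oxygen O6 carries H6. Both also have a ketone as partner, with its carbonyl group joining C2 to O4 and a trifluoromethyl group on C2. The bond changes are common to the two reactions. Two bonds form, H1-C2 and H6-O4, and two bonds break, H1-C1 and O6-H6. C1-O6 rises to a double bond, and C2-O4 drops to a single bond. One group differs, and it stands directly on C2, an atom that acquires a bond to the former H1. In the difluoromethyl member this group is a carbon bearing two fluorines and one hydrogen. In the 2-pyridyl member it is a six-membered ring containing one nitrogen, bound to C2 through the ring carbon next to that nitrogen. Each reaction gives formaldehyde, which contains C1 and O6, and a secondary alcohol in which C2 bears the former H1 and O4 bears the former H6. That alcohol is `O[C@@H](C(F)F)C(F)(F)F` in the difluoromethyl member and `O[C@@H](c1ccccn1)C(F)(F)F` in the 2-pyridyl member.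

One set of geometries, from B3LYP-D3(BJ)/def2-SVP, serves both kinds of energy, and the harmonic frequencies come from there too; the two barriers have one kind of zero: the separated molecules; the barriers are told at B3LYP-D3(BJ)/def2-SVP, in the gas phase, all of them; two barriers that lie 1.0 kcal/mol or less apart count as too close to call; the zero-point-corrected energy is the electronic energy plus the zero-point energy of the harmonic vibrations.

The barriers in electronic energy are 13.4 kcal/mol for the difluoromethyl member and 19.7 kcal/mol for the 2-pyridyl member; the gap is 6.3 kcal/mol, and the lower barrier is the difluoromethyl member's.

The difluoromethyl member's barrier stands at 10.9 kcal/mol and the 2-pyridyl member's at 16.8 kcal/mol in the zero-point-corrected energy; the gap is 5.9 kcal/mol, and the lower barrier is the difluoromethyl member's.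

From electronic energy to the zero-point-corrected energy the difluoromethyl member's barrier moves by -2.5 kcal/mol and the 2-pyridyl member's by -2.9 kcal/mol; the 2-pyridyl member's barrier less the difluoromethyl member's makes a gap of +6.3 kcal/mol before the change and of +5.9 kcal/mol after, a move of 0.4 kcal/mol.

With 250 pairs of 226 reactions of this class counted, barriers move by 2.5 kcal/mol in the median, gaps by 0.2 kcal/mol, each taken without its sign; in eight of ten pairs the gap moves by 0.3 kcal/mol at most; counted over the 136 pairs whose gap is called in electronic energy: the same order in the zero-point-corrected energy in 118, the other order in none, too close to call in 18; this pair is among those counted.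

If a further pair of this class is in question, the estimate of the gap in the zero-point-corrected energy is the gap in electronic energy, to within 0.3 kcal/mol in eight cases of ten; the barriers themselves move at least twice as far: 2.5 kcal/mol in the median against 0.2 kcal/mol; the 0.3 kcal/mol comes from the spread of the gaps' moves and holds nothing of the error of the harmonic treatment.

For this pair the gap's move is 0.4 kcal/mol: beyond the 0.3 kcal/mol of eight in ten; the order of the two holds, with the difluoromethyl member the lower in electronic energy as in the zero-point-corrected energy.

How often such an estimate holds was counted on some computed cases of the class; for further cases it may hold less often.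

The electronic barriers are better taken from ωB97M-V/def2-TZVP, which on the same geometries gives 23.5 kcal/mol for the difluoromethyl member and 28.5 kcal/mol for the 2-pyridyl member.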